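The forecaster could see the structures, the bonds that change, the level and the medium. It could see no number from the calculation. The step is drawn as `Cl[C:8](CCC/[CH:7]=[CH:1]/[CH:6]=[CH2:2])=[CH2:5]>>Cl[C@@:8]12CCC[C@@H:7]1[CH:1]=[CH:6][CH2:2][CH2:5]2`.

The step drawn here, read from left to right, is an intramolecular Diels-Alder reaction.

What do the structures show? The chain C7, C1, C6, C2 carries two conjugated double bonds, C1-C7 and C2-C6. A third double bond joins C5 to C8, and C8 also bears the chlorine. Three methylene groups link C8 to C7, while C2 and C5 are both bare methylene ends. Two bonds form, C2-C5 and C7-C8. C6-C1 rises to a double bond, and C2-C6, C1-C7 and C5-C8 each drop to a single bond. The product has a six-membered ring that shares an edge with a five-membered ring.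

How hard should this closure be? The forecaster reasoned that the chlorine would be only a weak perturbation. It expected the barrier of a plain thermal closure, with the chain helping to hold the partners together. It also expected a cost for forming the five-membered ring in the same motion. It reasoned that the full substitution at C8 would add a little more.

How should the two new bonds compare? The forecaster expected them to be unequal. It reasoned that the chlorine and the chain on C8 would hinder the approach of C7. The bond from C7 to C8 should therefore stay long at the saddle point. It expected C2-C5 to form more fully between its two bare ends. The forecaster concluded that the transition state would sit centrally between reactant and product.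

Does the path stop anywhere along the way? The path runs in one stage.

Now the climb. What follows is electronic energy at ωB97M-V/def2-TZVP on geometries from B3LYP-D3(BJ)/def2-SVP in the gas phase, with each barrier counted from the minimum at the reactant end of the path, wherever nothing else is named. The closure faces a 23.9 kcal/mol barrier at ωB97M-V/def2-TZVP//B3LYP-D3(BJ)/def2-SVP in the gas phase, in electronic energy, above the minimum at the reactant end of the path. The blind forecast of 26.5 kcal/mol for the barrier in electronic energy above the minimum at the reactant end of the path at ωB97M-V/def2-TZVP//B3LYP-D3(BJ)/def2-SVP in the gas phase lies 2.6 kcal/mol over the calculated value.

And the energy of the whole step? The calculation gives a -41.7 kcal/mol reaction energy at ωB97M-V/def2-TZVP//B3LYP-D3(BJ)/def2-SVP in the gas phase, in electronic energy, between the minima at the two ends of the path.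

Geometry is the next question, beginning with the bond between the two methylene ends. The optimised structures pair a C2-C5 distance of 2.13 Å at the transition state with a C2-C5 distance of 1.53 Å at the product end of the path. The blind forecast of 2.15 Å for C2-C5 at the transition state is 0.02 Å longer than the calculated value and counts as a hit.

Then the bond inside the tethered side of the molecule. Here the computed path pairs a C7-C8 distance of 2.38 Å with a C7-C8 distance of 1.55 Å at the product end of the path. As for this distance, the blind forecast of 2.45 Å for C7-C8 at the transition state is 0.07 Å longer than the calculated value and counts as a hit.

What happens to the electrons on the four carbons that form new bonds? Charges are IAO charges and bond orders are Wiberg bond orders in the IAO basis, at B3LYP-D3(BJ)/def2-SVP. At the chlorine-bearing carbon, the calculation sets 0.02 e on C8 at the reactant end of the path beside -0.01 e on C8 at the transition state. Its partner in the drawn double bond has -0.30 e on C5 at the reactant end of the path and -0.27 e on C5 at the transition state. The methylene end of the conjugated chain has -0.29 e on C2 at the reactant end of the path and -0.25 e on C2 at the transition state. The remaining carbon has -0.12 e on C7 at the reactant end of the path and -0.12 e on C7 at the transition state.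

How far have the bonds come? For the new bonds, the structure carries a C2-C5 bond order of 0.44 and a C7-C8 bond order of 0.29. The three drawn double bonds stand at a C2-C6 bond order of 1.46, a C1-C7 bond order of 1.52 and a C5-C8 bond order of 1.49. The link in the middle of the chain has a C6-C1 bond order of 1.38. C2-C5 stands at 43% of its change in bond order, and C7-C8 stands at 29% of its change in bond order. The two forming bonds have made 36% of their change in bond order on average.

Where, then, does the saddle point stand between reactant and product? The blind forecast that the transition state would be central does not hold: the saddle point is early.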